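Which bonds have to be made and which broken in `CC(=O)[C:9]#[N+:3][N-:5]C.Cl[C:7]#[CH:1]>>CC(=O)[c:9]1[n:3][n:5](C)[c:7](Cl)[cH:1]1`?

As drawn, from left to right, this step is a 1,3-dipolar cycloaddition of a nitrile imine to an alkyne.

Two bonds form, C9-C1 and N5-C7, and no drawn bond breaks.

What becomes of the two triple bonds? C9-N3 in the nitrile imine drops to a double bond, and C1-C7 in the alkyne drops to a double bond as well.

What sits at the reacting atoms? In the nitrile imine, C9 carries an acetyl group through its carbonyl carbon, and N5 carries a methyl group and the formal negative charge, while the formal positive charge stands on N3. In the alkyne, C7 carries the chlorine and C1 carries the hydrogen.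

What does the product look like? It is a neutral pyrazole, a five-membered ring with N3 and N5 as its neighbouring nitrogens. The chlorine-bearing ring carbon stands next to the methyl-bearing nitrogen, and the acetyl-bearing ring carbon stands next to N3.

A solvent model enters by single points alone, on the geometries optimised in the gas phase; the zero of every barrier is the separated molecules; barriers are told in electronic energy, at B3LYP-D3(BJ)/def2-SVP. From the gas phase to a conductor-like polarizable continuum model of toluene this step's barrier goes from 2.0 kcal/mol to 3.7 kcal/mol, a shift of +1.7 kcal/mol with the change of medium. In the class as counted, 341 steps, the median shift of the barrier is +1.2 kcal/mol; eight of ten lie between +0.8 kcal/mol and +1.7 kcal/mol; this step is one of the counted; it lies at the upper edge of that span. As for a further step of this class, the barrier in the conductor-like model of toluene is estimated as the one in the gas phase plus 1.2 kcal/mol, the margin being 0.5 kcal/mol, the farthest that the span runs from its median; the margin takes up the spread of the shift: how near a continuum model comes to a real solvent is another matter. Carried out on this step, the rule gives 2.0 kcal/mol plus 1.2 kcal/mol, that is 3.2 kcal/mol, while the conductor-like model of toluene gives 3.7 kcal/mol; the gap, 0.5 kcal/mol, lies inside the margin; with nothing added the gap would be 1.7 kcal/mol.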